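`O=[N+]([O-])c1cccc(S[C:5]([O:2][CH2:8][CH:4]=[CH2:9])=[S:6])c1>>O=[N+]([O-])c1cccc(S[C:5](=[O:2])[S:6][CH2:9][CH:4]=[CH2:8])c1`

`Brc1ccc(S[C:5]([O:2][CH2:8][CH:4]=[CH2:9])=[S:6])cc1>>Brc1ccc(S[C:5](=[O:2])[S:6][CH2:9][CH:4]=[CH2:8])cc1`

The pair shown is made of two reactions of a single class: each time, from left to right as drawn, a [3,3] rearrangement of an O-allylic thiono compound to the S-allylic thiolo compound, drawn as one step.

The single change between the two reactions is the aryl group on the unlabelled sulfur: a nitro-substituted ring in the 3-nitrophenyl member, a bromo-substituted ring in the 4-bromophenyl member. Left-hand side of each: the central carbon C5 carries that sulfur, a double bond to S6 and a single bond to O2, and O2 bears an allyl chain, attached through C8, with C4 double-bonded to the end carbon C9. Right-hand side of each: C5 carries that sulfur, a double bond to O2 and a single bond to S6, and S6 bears an allyl chain, attached through C9, with C4 double-bonded to C8.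

For both members, S6-C9 is a new bond on the right and O2-C8 is gone. C5-O2 rises to a double bond and S6-C5 drops to a single bond. C8-C4 rises to a double bond and C4-C9 drops to a single bond.

On both sides of each reaction the ring is bonded to the unlabelled sulfur, and that sulfur is bonded to C5. So the ring sits further off: the sulfur stands between it and C5. In the 3-nitrophenyl member the nitro group is meta to that sulfur on the ring; in the 4-bromophenyl member the bromine is para to it.

At neither level is a structure relaxed again: reactants and products stand as optimised at B3LYP-D3(BJ)/def2-SVP; two reaction energies within 1.0 kcal/mol of each other are too close to call; otherwise the more negative one is named as the lower; one definition serves both members: right-hand side less left-hand side, taken between the reactant and the product, each at its lowest located minimum; what is compared throughout is the electronic reaction energy in the gas phase.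

At B3LYP/def2-SVP the reaction energy of the 3-nitrophenyl member is -13.1 kcal/mol and that of the 4-bromophenyl member -13.3 kcal/mol, 0.2 kcal/mol from each other: no lower member is named.

The reaction energies at B3LYP-D3(BJ)/def2-SVP are -13.2 kcal/mol (the 3-nitrophenyl member) and -12.0 kcal/mol (the 4-bromophenyl member); the 3-nitrophenyl member's reaction energy is the lower of the two, by 1.2 kcal/mol.

The difference, the 4-bromophenyl member's reaction energy less the 3-nitrophenyl member's, is what a formal exchange would cost or give: the 4-bromophenyl member's reaction forwards together with the 3-nitrophenyl member's backwards.

Between B3LYP/def2-SVP and B3LYP-D3(BJ)/def2-SVP the shifts in reaction energy are -0.1 kcal/mol for the 3-nitrophenyl member, +1.3 kcal/mol for the 4-bromophenyl member; that takes the difference from -0.2 kcal/mol to +1.2 kcal/mol: a change of 1.4 kcal/mol.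

In this class, where 143 pairs of 121 reactions are counted, one reaction energy shifts by 1.0 kcal/mol and a pair's difference by 1.1 kcal/mol (median sizes); in eight pairs out of ten the difference changes by 2.0 kcal/mol at most; ranking is possible at B3LYP/def2-SVP for 73 pairs: at B3LYP-D3(BJ)/def2-SVP the ranking comes out the same in 40, opposite in 3, too close to call in 30; the pairs counted for the class include this pair.

Given a further pair from this class, the difference at B3LYP/def2-SVP serves as the estimate at B3LYP-D3(BJ)/def2-SVP, to within 2.0 kcal/mol eight times out of ten; in 40 of the 73 ranked pairs the lower member stays the same; single reaction energies are shifted no more than differences in this class: 1.0 kcal/mol against 1.1 kcal/mol in the median; whether either level is right in itself, these counts do not say.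

The rule, applied to this pair, misses by 1.4 kcal/mol, within the 2.0 kcal/mol allowed; the call is too close at B3LYP/def2-SVP; at B3LYP-D3(BJ)/def2-SVP the lower reaction energy belongs to the 3-nitrophenyl member.

How often such an estimate holds was counted on some computed cases of the class; for further cases it may hold less often.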